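I read the drawing first: `CC[C:3]#[N+:6][CH2-:2].CO[C:8]#[C:9]C>>CC[C:3]1=[N:6][CH2:2][C:9](C)=[C:8]1OC`. C3 carries an ethyl group and a triple bond to N6. N6 bears the formal positive charge. C2 sits next to it as a methylene end with the formal negative charge. C8 carries a methoxy group. C9 carries a methyl group. Those two carbons share a triple bond. C3-C8 forms. C2-C9 forms. The product `CCC1=NCC(C)=C1OC` holds a five-membered ring.

As drawn, from left to right, this step is a 1,3-dipolar cycloaddition of a nitrile ylide to an alkyne.

The forecaster reasoned that the ylide carbon C2 would be nucleophilic. It reasoned that this dipole would react fastest with electron-poor partners. The methoxy group on C8 should push electron density into the triple bond and weaken the main orbital interaction. The forecaster judged C9 to be the electron-rich end of the alkyne. Bonding C2 to C9 should then pair two nucleophilic carbons and cost extra energy. The ethyl and methyl groups should change the electronics very little. The forecaster expected a real barrier from all this.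

The forecaster reasoned that the formal charge separation of the ylide would vanish. An alkyne pi bond should give way to two strong sigma bonds. It thought the conjugated ring and the methoxy group would add further stabilisation. The forecaster concluded that the step would lie strongly downhill.

I need a number for the climb now. Energies are given in electronic energy at ωB97M-V/def2-TZVP//B3LYP-D3(BJ)/def2-SVP in the gas phase and a barrier is counted from the separated molecules, unless something else is named. The climb to this saddle point comes out as a barrier of 9.2 kcal/mol in electronic energy above the separated molecules at ωB97M-V/def2-TZVP//B3LYP-D3(BJ)/def2-SVP in the gas phase. The blind forecast of 12.0 kcal/mol for the barrier in electronic energy above the separated molecules at ωB97M-V/def2-TZVP//B3LYP-D3(BJ)/def2-SVP in the gas phase came out 2.8 kcal/mol too high.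

I keep the same geometries and change the level. One set of structures, the saddle point and the minima on both sides as optimised at B3LYP-D3(BJ)/def2-SVP, gives a barrier in electronic energy above the separated molecules in the gas phase of 6.5 kcal/mol at B3LYP-D3(BJ)/def2-SVP, 8.5 kcal/mol at M06-2X/6-311+G(d,p), 7.3 kcal/mol at PBE0-D3(BJ)/def2-TZVP, 8.7 kcal/mol at ωB97X-D/def2-SVP and 9.2 kcal/mol at ωB97M-V/def2-TZVP. I take the shifts one at a time. In electronic energy in the gas phase, the change from B3LYP-D3(BJ)/def2-SVP to M06-2X/6-311+G(d,p)//B3LYP-D3(BJ)/def2-SVP raises the barrier, counted from the separated molecules, by 2.0 kcal/mol. Next, in electronic energy in the gas phase, the change from B3LYP-D3(BJ)/def2-SVP to PBE0-D3(BJ)/def2-TZVP//B3LYP-D3(BJ)/def2-SVP moves the barrier, counted from the separated molecules, by 0.8 kcal/mol: the two values count as about the same. Then, in electronic energy in the gas phase, the change from B3LYP-D3(BJ)/def2-SVP to ωB97X-D/def2-SVP//B3LYP-D3(BJ)/def2-SVP raises the barrier, counted from the separated molecules, by 2.2 kcal/mol.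

Now I swap the medium. At B3LYP-D3(BJ)/def2-SVP, in electronic energy, a conductor-like polarizable continuum model of acetonitrile in place of the gas phase raises the barrier, counted from the separated molecules, by 2.0 kcal/mol. Beside it, at B3LYP-D3(BJ)/def2-SVP, in electronic energy, the SMD (solvation model based on density) continuum model of acetonitrile in place of the gas phase raises the barrier, counted from the separated molecules, by 2.1 kcal/mol. Now the second solvent. At B3LYP-D3(BJ)/def2-SVP, in electronic energy, a conductor-like polarizable continuum model of toluene in place of the gas phase raises the barrier, counted from the separated molecules, by 1.1 kcal/mol. Beside that, at B3LYP-D3(BJ)/def2-SVP, in electronic energy, the SMD (solvation model based on density) continuum model of toluene in place of the gas phase raises the barrier, counted from the separated molecules, by 1.6 kcal/mol.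

I follow the step to its end. I reach a -91.9 kcal/mol reaction energy in electronic energy between the minima at the two ends of the path at B3LYP-D3(BJ)/def2-SVP in the gas phase. I then get a -97.9 kcal/mol reaction energy in electronic energy between the minima at the two ends of the path at ωB97M-V/def2-TZVP//B3LYP-D3(BJ)/def2-SVP in the gas phase. I finish with a -103.2 kcal/mol reaction energy in electronic energy between the separate, relaxed molecules of the two sides at ωB97M-V/def2-TZVP//B3LYP-D3(BJ)/def2-SVP in the gas phase. The blind forecast of -70.0 kcal/mol for the reaction energy in electronic energy between the separate, relaxed molecules of the two sides at ωB97M-V/def2-TZVP//B3LYP-D3(BJ)/def2-SVP in the gas phase came out 33.2 kcal/mol too high.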